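`C/[CH:3]=[CH:1]/[CH:2]=[CH2:5].N#C/[CH:6]=[CH:7]\C#N`

Student: What does an ethylthio group in place of the methyl group on C3 do to this ring closure?

Tutor: Start with the ring of six reacting atoms: C3, C1, C2, C5, C6 and C7. The diene is `[CH2:5]=[CH:2]/[CH:1]=[CH:3]/C` in the methyl member and `[CH2:5]=[CH:2]/[CH:1]=[CH:3]/SCC` in the ethylthio member, and its partner in both is `N#C/[CH:6]=[CH:7]\C#N`. Two bonds form, C5-C6 and C3-C7, closing the ring. Meanwhile C2-C1 rises to a double bond, while C5-C2, C1-C3 and C6-C7 each drop to a single bond. The transition state in both members is exo.

Now look at where the change sits. The group stands directly on C3, one of the atoms that gains a new bond. The other diene end, C5, carries hydrogens alone. Nothing else differs between the two reactions. That leaves three things to ask. How high is the barrier in each member? What does the transition state look like around C3? Where does the step end?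

Take the barrier. What follows is electronic energy at ωB97M-V/def2-TZVP on geometries from B3LYP-D3(BJ)/def2-SVP in the gas phase wherever nothing else is named, with each barrier counted from the separated molecules. In the calculation, from the methyl member to the ethylthio member the barrier in electronic energy above the separated molecules at ωB97M-V/def2-TZVP//B3LYP-D3(BJ)/def2-SVP in the gas phase goes down by 1.5 kcal/mol, from 16.0 kcal/mol to 14.5 kcal/mol.

Now the two transition states. The charges are IAO charges and the bond orders are of Wiberg's kind, in the IAO basis, at B3LYP-D3(BJ)/def2-SVP. The bond to ask about now is C3-C7, on the atom that carries the group. Which of the two new bonds has come further in the ethylthio member? At the transition state of the ethylthio member, C3-C7 is less advanced than C5-C6. And how evenly do the bonds change in each member? In the optimised structures, the synchronicity at the transition state of the methyl member, 0.89, is larger than that at the transition state of the ethylthio member, 0.72.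

Next, the charges on the two atoms joined by C3-C7. On the atom that carries the group, the charge on C3 at the transition state of the methyl member, -0.06 e, is more positive than that at the transition state of the ethylthio member, -0.21 e. Its partner across the forming bond, C7, carries -0.19 e on C7 at the transition state of the methyl member and -0.21 e on C7 at the transition state of the ethylthio member.

Turn then to the other end of the ring and to overall progress, where the two members are about the same in the mean share of their change in bond order that the two forming bonds have made, the charge on C5 and the charge on C6, all at the transition state. As for the place on the path, the transition state is early in both members.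

Where does the step end? The reaction energy in electronic energy between the separate, relaxed molecules of the two sides at ωB97M-V/def2-TZVP//B3LYP-D3(BJ)/def2-SVP in the gas phase for the methyl member, -48.5 kcal/mol, and that for the ethylthio member, -48.1 kcal/mol, are about the same.

Last, a second look at the two barriers: the barrier in electronic energy above the separated molecules at B3LYP-D3(BJ)/def2-SVP in the gas phase for the ethylthio member, 7.5 kcal/mol, is lower than that for the methyl member, 10.1 kcal/mol.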